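Which bonds have to be made, and which undone, in `Fc1c(F)c(F)c([N:4]=[N+:9]=[N-:5])c(F)c1F.O=C[CH:6]=[CH2:2]>>O=C[C@H:6]1[N:5]=[N:9][N:4](c2c(F)c(F)c(F)c(F)c2F)[CH2:2]1`? N4-C2 forms and N5-C6 forms. C2-C6 drops to a single bond, and N4-N9 drops to a single bond. Nothing is drawn as breaking outright: every atom stays attached to its old neighbours. The product carries a five-membered ring of C2, C6, N5, N9 and N4, with the pentafluorophenyl group on N4 and the carbonyl group on C6. As drawn, from left to right, this step is a 1,3-dipolar cycloaddition of an azide to an alkene.

What has to be known next is where the structures behind any energy came from. The saddle point and the minima on both sides were optimised at B3LYP-D3(BJ)/def2-SVP, and each other level here is a single point on those geometries. At the saddle point the reacting atoms form a ring of five atoms, and the arrangement is s-cis: the oxygen of the carbonyl group on C6 lies on the same side of its bond to C6 as the double bond C2-C6.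

A sceptic now has three questions, and the drawing answers none of them. How much does the barrier depend on the level chosen? What is the barrier at each level? What energy separates the product from the two starting molecules at each level?

Every answer needs a convention: unless the sentence names something else, read every energy as electronic energy at B3LYP-D3(BJ)/def2-SVP in the gas phase and every barrier as measured from the separated molecules.

Take the dependence on the level, one level at a time. Start with the level that keeps the basis set of the optimisation and changes the functional: set against B3LYP-D3(BJ)/def2-SVP, ωB97X-D/def2-SVP//B3LYP-D3(BJ)/def2-SVP raises the barrier, counted from the separated molecules, by 3.8 kcal/mol; both barriers are in electronic energy in the gas phase. Is that the whole story for this functional? Its second basis set has to be asked as well: set against B3LYP-D3(BJ)/def2-SVP, ωB97X-D/6-311+G(d,p)//B3LYP-D3(BJ)/def2-SVP raises the barrier, counted from the separated molecules, by 5.4 kcal/mol; both barriers are in electronic energy in the gas phase. One further functional remains, with a third basis set: set against B3LYP-D3(BJ)/def2-SVP, ωB97M-V/def2-TZVP//B3LYP-D3(BJ)/def2-SVP raises the barrier, counted from the separated molecules, by 5.9 kcal/mol; both barriers are in electronic energy in the gas phase.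

Shifts alone leave open where the barrier actually stands, so the values themselves are needed, in the same order. The geometry's own level has a barrier of 9.5 kcal/mol at B3LYP-D3(BJ)/def2-SVP in the gas phase, in electronic energy, above the separated molecules. The first single point comes out at a barrier of 13.3 kcal/mol at ωB97X-D/def2-SVP//B3LYP-D3(BJ)/def2-SVP in the gas phase, in electronic energy, above the separated molecules. The second stands at a barrier of 14.9 kcal/mol at ωB97X-D/6-311+G(d,p)//B3LYP-D3(BJ)/def2-SVP in the gas phase, in electronic energy, above the separated molecules. The third stands at a barrier of 15.4 kcal/mol at ωB97M-V/def2-TZVP//B3LYP-D3(BJ)/def2-SVP in the gas phase, in electronic energy, above the separated molecules.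

What remains is the energy of the whole step, from the starting molecules to the ring, and it needs the same check. The geometry's own level assigns a reaction energy of -23.9 kcal/mol at B3LYP-D3(BJ)/def2-SVP in the gas phase, in electronic energy, between the separate, relaxed molecules of the two sides. The first single point assigns a reaction energy of -31.1 kcal/mol at ωB97X-D/def2-SVP//B3LYP-D3(BJ)/def2-SVP in the gas phase, in electronic energy, between the separate, relaxed molecules of the two sides. The second assigns a reaction energy of -27.5 kcal/mol at ωB97X-D/6-311+G(d,p)//B3LYP-D3(BJ)/def2-SVP in the gas phase, in electronic energy, between the separate, relaxed molecules of the two sides. The third assigns a reaction energy of -27.0 kcal/mol at ωB97M-V/def2-TZVP//B3LYP-D3(BJ)/def2-SVP in the gas phase, in electronic energy, between the separate, relaxed molecules of the two sides.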